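`C1CCC([S@:2]([S:4][CH3:5])=[O:8])C1`

S2 carries a cyclopentyl ring, the doubly bonded oxygen O8 and the second sulfur S4, and S4 carries a methyl group whose carbon is C5: `C1CCC([S@:2]([S:4][CH3:5])=[O:8])C1>>[CH2:5]=[S:4].C1CCC([S:2][OH:8])C1`. As drawn, from left to right, this step is a syn elimination of a thiosulfinate over five centres, giving a thiocarbonyl compound and a sulfenic acid. On the left stands one molecule, the thiosulfinate `[CH3:5][S:4][S@:2](=[O:8])C1CCCC1`, with S2 drawn as a stereocentre and the two sulfurs joined by a single bond. On the right stand two molecules. One is the thiocarbonyl compound `[CH2:5]=[S:4]`, which holds C5 and S4, with two hydrogens on C5. The other is the sulfenic acid `[OH:8][S:2]C1CCCC1`, in which S2 bears the cyclopentyl ring and O8, and O8 bears the former H5. H5 passes from C5 to O8: the H5-O8 bond is new, and the H5-C5 bond is gone. The S4-S2 bond breaks as well. C5-S4 rises to a double bond, and S2-O8 drops to a single bond. The geometries come from B3LYP-D3(BJ)/def2-SVP and stay the same at both levels; the energies are electronic, in the gas phase; reaction energies are differences between the separate, relaxed molecules of the two sides. For this step the calculation gives a reaction energy of 25.8 kcal/mol at M06-2X/def2-TZVP and of 26.9 kcal/mol at ωB97M-V/def2-TZVP, a shift of +1.1 kcal/mol. In this class, with 96 steps counted, shifts run from +0.9 kcal/mol to +2.0 kcal/mol in eight cases of ten, with a median of +1.5 kcal/mol; this step is among those counted and lies inside that span. As to a further step of the class, the estimate of the reaction energy at ωB97M-V/def2-TZVP is the value at M06-2X/def2-TZVP plus 1.5 kcal/mol; 0.6 kcal/mol is the margin, as far as that span reaches from the median; such a margin covers the move from one level to the other and says nothing of the error left at the second. This step by the rule: 25.8 kcal/mol plus 1.5 kcal/mol comes to 27.3 kcal/mol, where ωB97M-V/def2-TZVP gives 26.9 kcal/mol; the two values lie 0.4 kcal/mol apart, inside the margin; without the median shift the two values lie 1.1 kcal/mol apart.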